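`C[C@@H:6](C(F)(F)F)[CH2:9][N+:5](C)(C)[O-:4]>>C[C:6](C(F)(F)F)=[CH2:9].C[N:5](C)[OH:4]`

`CCO[C@H:6](C)[CH2:9][N+:5](C)(C)[O-:4]>>CCO[C:6](C)=[CH2:9].C[N:5](C)[OH:4]`

Read from left to right, both reactions drawn here are of one class: each is a Cope elimination.

The single change between the two structures is the group on C6: a trifluoromethyl group in the trifluoromethyl member, an ethoxy group bonded through its oxygen in the ethoxy member. Each reactant is a tertiary amine oxide. N5 bears two methyl groups, the oxide oxygen O4 and the methylene carbon C9, with a formal plus charge on N5 and a formal minus charge on O4. C9 is bonded to C6, which also carries a methyl group and the hydrogen H6, and C6 is a stereocentre. In both members, H6-O4 forms, H6-C6 breaks and C9-N5 breaks. C6-C9 rises to a double bond. Note for later: the varied group sits directly on C6, an atom that gives up its bond to H6 and ends up in the alkene. Both members give the same neutral product, dimethylhydroxylamine, where N5 keeps its two methyl groups and O4 now carries the former H6. The other product is an alkene with C9 as its terminal methylene end, and C6 keeps the methyl group and the varied group.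

At 1.0 kcal/mol or less a gap counts as too close to call; the two barriers have the same kind of zero: the reactant at its lowest located minimum; the energies in both media rest on the geometries optimised in the gas phase; the barriers are given in electronic energy, all of them at B3LYP-D3(BJ)/def2-SVP.

The barriers in the gas phase are 15.8 kcal/mol for the trifluoromethyl member and 23.7 kcal/mol for the ethoxy member: the trifluoromethyl member has the lower barrier, by 7.9 kcal/mol.

In a conductor-like polarizable continuum model of toluene the barrier is 17.9 kcal/mol for the trifluoromethyl member and 25.9 kcal/mol for the ethoxy member; the trifluoromethyl member's is the lower by 8.0 kcal/mol.

Going from the gas phase to the conductor-like model of toluene, the barrier of the trifluoromethyl member moves by +2.1 kcal/mol, that of the ethoxy member by +2.2 kcal/mol; the ethoxy member's barrier less the trifluoromethyl member's makes a gap of +7.9 kcal/mol before the change and of +8.0 kcal/mol after, a move of 0.1 kcal/mol.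

Taking the counted pairs of the class together, 65 pairs of 82 reactions, the sizes of the moves have these medians: 2.3 kcal/mol for a barrier, 0.7 kcal/mol for a gap; for eight of ten gaps the move is 1.3 kcal/mol or less; the order that is called in the gas phase, in 57 pairs, stands in the conductor-like model of toluene in 47, is turned round in none and is too close to call in 10; this pair is one of those counted.

Should a further pair of this class come up, the estimate of the gap in the conductor-like model of toluene is the gap in the gas phase, to within 1.3 kcal/mol in eight cases of ten; against a gap's 0.7 kcal/mol, a barrier's own median move is 2.3 kcal/mol: twice as much or more; none of these numbers says how accurate the continuum model is.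

Here the gap moves by 0.1 kcal/mol, which is within the allowance of 1.3 kcal/mol; the pair's order holds: the trifluoromethyl member has the lower barrier in the gas phase and in the conductor-like model of toluene.

How often such an estimate holds was counted on some computed cases of the class; for further cases it may hold less often.

On the same geometries the more reliable ωB97M-V/def2-TZVP gives gas-phase barriers of 23.5 kcal/mol for the trifluoromethyl member and 32.6 kcal/mol for the ethoxy member.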